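In `[F:8][C:1][F:4].FC(F)(F)[C:2]#[C:5]c1ccc(Cl)cc1>>FC(F)(F)[C:2]1=[C:5](c2ccc(Cl)cc2)[C@:1]1([F:8])[F:4]`, the carbon C1 carries two fluorine atoms, F8 and F4, and no other substituent; C2 carries a trifluoromethyl group, and C5 carries a phenyl ring with a chlorine atom at the para position. As drawn, from left to right, this step is an addition of a singlet carbene to an alkyne (a cyclopropene forms). Two molecules stand on the left. One, `[F:8][C:1][F:4]`, is difluorocarbene, in which C1 is bonded to F8 and F4 alone. The other, `FC(F)(F)[C:2]#[C:5]c1ccc(Cl)cc1`, is an alkyne with different groups at its two ends: C2 and C5 are joined by a triple bond, and each has one other neighbour, the carbon of the trifluoromethyl group at C2 and a ring carbon of the chlorophenyl group at C5. One molecule stands on the right, `FC(F)(F)[C:2]1=[C:5](c2ccc(Cl)cc2)[C:1]1([F:8])[F:4]`, and it contains a three-membered ring of carbon atoms. Every atom of the two reactants is present in this single product, and no atom leaves. Two bonds are new on the product side: C1-C2 and C1-C5 both form, and each is drawn as a single bond. C1 has four neighbours in the product: F8, F4, C2 and C5. Of the three bonds drawn between C2 and C5, one is gone: C2-C5 is a double bond in the product, and it is the one double bond of the three-membered ring. The energies are electronic, in the gas phase; both levels are run on one set of geometries, from B3LYP-D3(BJ)/def2-SVP; by reaction energy is meant the difference between the separate, relaxed molecules of the two sides. From M06-2X/def2-TZVP to ωB97M-V/def2-TZVP this step's reaction energy goes from -54.8 kcal/mol to -52.0 kcal/mol; the shift is +2.8 kcal/mol. Over 239 counted steps of this class, the median shift is +2.7 kcal/mol, with eight of ten between +1.9 kcal/mol and +3.4 kcal/mol; among those counted, this step lies inside that span. With a further step of this class in hand, its reaction energy at M06-2X/def2-TZVP plus 2.7 kcal/mol stands for the one at ωB97M-V/def2-TZVP; the margin is 0.8 kcal/mol, as far as that span reaches from the median; such a margin covers the move from one level to the other and says nothing of the error left at the second. This step by the rule: -54.8 kcal/mol plus 2.7 kcal/mol comes to -52.1 kcal/mol, against -52.0 kcal/mol at ωB97M-V/def2-TZVP; the difference, 0.1 kcal/mol, is inside the margin.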